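How high is the barrier of this step, how far does it move between two kinds of calculation, and what should I allow for on a next step of the same class?

Let us start with the drawing: `CO[C:7]([O:4][CH2:5][C:9](C1CCCC1)=[CH2:6])=[S:3]>>CO[C:7](=[O:4])[S:3][CH2:6][C:9](C1CCCC1)=[CH2:5]`. C7 carries a methoxy group, a double bond to S3 and a single bond to O4. O4 is bonded to the methylene carbon C5, and C5 to C9. C9 bears a cyclopentyl ring and a double bond to the terminal methylene carbon C6.

As drawn, from left to right, this step is a concerted [3,3] rearrangement of an O-allylic thiono compound to the S-allylic thiolo compound.

Read as a chain, the reacting atoms run S3, C7, O4, C5, C9, C6, with a double bond at each end. S3-C6 forms between the two ends of that chain, and O4-C5 breaks at its middle. C7-O4 rises to a double bond and S3-C7 drops to a single bond. On the carbon side, C5-C9 rises to a double bond and C9-C6 drops to a single bond. New in the product are a carbonyl group at C7 with O4 as its oxygen, a sulfur bridge from C7 through S3 to C6, and a terminal methylene at C5.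

Both barriers are electronic energies in the gas phase, counted from the reactant at its lowest located minimum, on geometries from B3LYP-D3(BJ)/def2-SVP. At B3LYP/def2-SVP this step's barrier is 29.8 kcal/mol, at B3LYP-D3(BJ)/def2-SVP 25.9 kcal/mol: a move by -3.9 kcal/mol. For that change the class's median is -2.2 kcal/mol over 201 steps computed alike; eight of ten lie between -3.5 kcal/mol and -1.0 kcal/mol; this step lies under the lower end of that span. What carries over to a next step computed alike is the barrier at B3LYP/def2-SVP plus the class's median, with an allowance of 1.3 kcal/mol, as an estimate of the barrier at B3LYP-D3(BJ)/def2-SVP: in the class itself that held for eight of ten or more of the steps. If nothing is added, this step's barrier at B3LYP/def2-SVP is 3.9 kcal/mol off the one at B3LYP-D3(BJ)/def2-SVP; with the median added the sum reads 27.6 kcal/mol and misses by 1.7 kcal/mol: outside the allowance. This step is one of the 201 steps counted.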